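`C[C:5]1=[CH:8][C@H:4]2[C:2](=O)[O:10][C@@H:6]1[C:11](c1ccco1)=[CH:3]2`

Look at the reactant as drawn. A methyl group sits on C5 and a furan ring on C11, and both of these carbons are bonded to C6. C6 carries the ring oxygen O10, which is bonded to the carbonyl carbon C2, and C2 is bonded to C4, so a lactone bridge spans C4 and C6. Here is the step: `C[C:5]1=[CH:8][C@H:4]2[C:2](=O)[O:10][C@@H:6]1[C:11](c1ccco1)=[CH:3]2>>C[c:5]1[cH:8][cH:4][cH:3][c:11](-c2ccco2)[cH:6]1.O=[C:2]=[O:10]`. The step drawn here, read from left to right, is a retro-Diels-Alder loss of carbon dioxide from the bicyclic adduct of a 2-pyrone and an alkyne. What has to go? C4-C2 and C6-O10 break. The bridge leaves as carbon dioxide, and the carbocycle becomes a benzene ring carrying the methyl and furan groups.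

What would you expect from these structures? The forecaster reasoned that the new benzene ring and a very stable small molecule would outweigh the two lost bonds, so the step should release energy. It reasoned that electrons would reorganize in one cyclic array and that the ring taking shape would ease the climb.

So how high is the climb? For everything below, the level is ωB97M-V/def2-TZVP//B3LYP-D3(BJ)/def2-SVP in the gas phase and the energies are given in electronic energy, unless something else is named; a barrier is counted from the reactant at its lowest located minimum. The calculation finds a barrier in electronic energy above the reactant at its lowest located minimum at ωB97M-V/def2-TZVP//B3LYP-D3(BJ)/def2-SVP in the gas phase that comes to 21.7 kcal/mol. As for the height of the climb, the blind forecast of 26.0 kcal/mol for the barrier in electronic energy above the reactant at its lowest located minimum at ωB97M-V/def2-TZVP//B3LYP-D3(BJ)/def2-SVP in the gas phase lies 4.3 kcal/mol over the calculated value.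

Is that the only number you can quote for this saddle point? Move on to the next kind of energy and you meet a barrier in electronic energy with zero-point energy above the reactant at its lowest located minimum at ωB97M-V/def2-TZVP//B3LYP-D3(BJ)/def2-SVP in the gas phase that comes to 19.9 kcal/mol. The enthalpy of activation is the heat content of the saddle point minus that of the reactant, with vibrational energy included. For this step you get a barrier in enthalpy above the reactant at its lowest located minimum at ωB97M-V/def2-TZVP//B3LYP-D3(BJ)/def2-SVP in the gas phase that comes to 20.1 kcal/mol. Free energy comes next, starting with a barrier in free energy (harmonic, 1 atm) above the reactant at its lowest located minimum at ωB97M-V/def2-TZVP//B3LYP-D3(BJ)/def2-SVP in the gas phase that comes to 19.4 kcal/mol. With the other treatment of the low modes you have a barrier in free energy (low modes after Grimme, 1 atm) above the reactant at its lowest located minimum at ωB97M-V/def2-TZVP//B3LYP-D3(BJ)/def2-SVP in the gas phase that comes to 19.6 kcal/mol. Switch the standard state and you read a barrier in free energy (harmonic, 1 M) above the reactant at its lowest located minimum at ωB97M-V/def2-TZVP//B3LYP-D3(BJ)/def2-SVP in the gas phase that comes to 19.4 kcal/mol, and beside it a barrier in free energy (low modes after Grimme, 1 M) above the reactant at its lowest located minimum at ωB97M-V/def2-TZVP//B3LYP-D3(BJ)/def2-SVP in the gas phase that comes to 19.6 kcal/mol.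

What about other levels on the same structures? On the geometries optimised at B3LYP-D3(BJ)/def2-SVP, the saddle point's and those of the minima on both sides, the barrier in electronic energy above the reactant at its lowest located minimum in the gas phase comes to 16.9 kcal/mol at B3LYP-D3(BJ)/def2-SVP, 20.7 kcal/mol at PBE0-D3(BJ)/def2-SVP, 19.6 kcal/mol at PBE0-D3(BJ)/def2-TZVP, 22.1 kcal/mol at ωB97X-D/def2-SVP and 21.7 kcal/mol at ωB97M-V/def2-TZVP. Start from the geometry's own level: going from B3LYP-D3(BJ)/def2-SVP to PBE0-D3(BJ)/def2-SVP//B3LYP-D3(BJ)/def2-SVP, in electronic energy in the gas phase, raises the barrier, counted from the reactant at its lowest located minimum, by 3.8 kcal/mol. Likewise, going from B3LYP-D3(BJ)/def2-SVP to PBE0-D3(BJ)/def2-TZVP//B3LYP-D3(BJ)/def2-SVP, in electronic energy in the gas phase, raises the barrier, counted from the reactant at its lowest located minimum, by 2.7 kcal/mol. And going from B3LYP-D3(BJ)/def2-SVP to ωB97X-D/def2-SVP//B3LYP-D3(BJ)/def2-SVP, in electronic energy in the gas phase, raises the barrier, counted from the reactant at its lowest located minimum, by 5.2 kcal/mol.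

What does a surrounding continuum do? Going from the gas phase to a conductor-like polarizable continuum model of acetonitrile at B3LYP-D3(BJ)/def2-SVP, in electronic energy, moves the barrier, counted from the reactant at its lowest located minimum, by 0.6 kcal/mol, which counts as about the same, and going from the gas phase to the SMD (solvation model based on density) continuum model of acetonitrile at B3LYP-D3(BJ)/def2-SVP, in electronic energy, moves the barrier, counted from the reactant at its lowest located minimum, by 0.3 kcal/mol, which counts as about the same. Next, going from the gas phase to a conductor-like polarizable continuum model of toluene at B3LYP-D3(BJ)/def2-SVP, in electronic energy, moves the barrier, counted from the reactant at its lowest located minimum, by 0.3 kcal/mol, which counts as about the same, and going from the gas phase to the SMD (solvation model based on density) continuum model of toluene at B3LYP-D3(BJ)/def2-SVP, in electronic energy, moves the barrier, counted from the reactant at its lowest located minimum, by 0.2 kcal/mol, which counts as about the same.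

Where does the step lead? The path ends on a reaction energy of -45.3 kcal/mol in electronic energy between the minima at the two ends of the path at ωB97M-V/def2-TZVP//B3LYP-D3(BJ)/def2-SVP in the gas phase. Beside it stands a reaction energy of -49.9 kcal/mol in electronic energy between the minima at the two ends of the path at B3LYP-D3(BJ)/def2-SVP in the gas phase. Last comes a reaction energy of -41.1 kcal/mol in electronic energy between the separate, relaxed molecules of the two sides at ωB97M-V/def2-TZVP//B3LYP-D3(BJ)/def2-SVP in the gas phase. The blind forecast of -38.0 kcal/mol for the reaction energy in electronic energy between the separate, relaxed molecules of the two sides at ωB97M-V/def2-TZVP//B3LYP-D3(BJ)/def2-SVP in the gas phase lies 3.1 kcal/mol over the calculated value.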